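Which bonds have to be made and broken in this step: `CC[N+:5](=[CH2:1])[O-:3].COC(=O)C[C:8]#[CH:6]>>CC[N:5]1[CH2:1][C:8](CC(=O)OC)=[CH:6][O:3]1`?

As drawn, from left to right, this step is a 1,3-dipolar cycloaddition of a nitrone to an alkyne.

The bonds to make are C1-C8 and O3-C6, each joining an atom of `[CH2:1]=[N+:5]([O-:3])CC` to an atom of `[CH:6]#[C:8]CC(=O)OC`. No pair of atoms bonded on the left stands apart on the right; what is given up lies in multiple bonds. C1-N5 drops to a single bond, and C8-C6 drops from a triple to a double bond.

In the nitrone, C1 is a methylene end, doubly bonded to N5. N5 carries the positive formal charge and an ethyl group, while O3, singly bonded to N5, carries the negative formal charge. In the alkyne, C6 is the terminal carbon with one hydrogen, and C8 carries a methylene group leading to a methyl ester group.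

The product side holds one neutral molecule, `CC[N:5]1[CH2:1][C:8](CC(=O)OC)=[CH:6][O:3]1`, with neither formal charge left. Its five-membered ring runs from N5 through C1, C8, C6 and O3 back to N5. The one carbon-carbon double bond of that ring is C8-C6, with the ester side chain on C8 and the hydrogen on C6.

All energies are electronic energies in the gas phase; each reaction energy is taken between the separate, relaxed molecules of the two sides; both levels are run on one set of geometries, from B3LYP-D3(BJ)/def2-SVP. From B3LYP-D3(BJ)/def2-SVP to B3LYP-D3(BJ)/def2-TZVP this step's reaction energy goes from -52.0 kcal/mol to -44.3 kcal/mol; the shift is +7.7 kcal/mol. Within the class, over 416 counted steps, the median shift is +7.6 kcal/mol, with eight of ten between +6.4 kcal/mol and +8.9 kcal/mol; among those counted, this step lies inside that span. With a further step of this class in hand, add 7.6 kcal/mol to its reaction energy at B3LYP-D3(BJ)/def2-SVP to estimate the one at B3LYP-D3(BJ)/def2-TZVP, give or take 1.3 kcal/mol, that span's farthest reach from its median; such a margin covers the move from one level to the other and says nothing of the error left at the second. Applied to this step, the rule turns -52.0 kcal/mol into -44.4 kcal/mol (plus 7.6 kcal/mol); the value computed at B3LYP-D3(BJ)/def2-TZVP is -44.3 kcal/mol, a gap of 0.1 kcal/mol, inside the margin.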